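At the reactant end of the path stand two molecules, `COc1cccc([C:8]#[CH:6])c1` and `C1CO[BH:4]O1`, and the step as drawn is `COc1cccc([C:8]#[CH:6])c1.C1CO[BH:4]O1>>COc1cccc([C:8](=[CH2:6])[B:4]2OCCO2)c1`. The step drawn here, read from left to right, is a hydroboration of an alkyne by a free monomeric borane, boron and hydrogen adding to one side over four centres. In the alkyne a benzene ring carries a methoxy group and, in the meta position to it, an ethynyl group; C8 is the alkyne carbon bonded to the ring, and C6 is the terminal alkyne carbon, which bears one hydrogen. The borane is a five-membered ring of B4, two oxygens and two carbons, and B4 bears H4 as its third substituent. Reading the two sides of the drawing against each other gives the bond changes. Two bonds form, C8-B4 and C6-H4, and one breaks, B4-H4. C8-C6, a triple bond on the left, is drawn as a double bond on the right. The boron therefore ends on the carbon that bears the ring, and H4 ends on the terminal carbon, which then bears two hydrogens. Both oxygens stay on B4, so the five-membered ring remains in the drawn product, and the methoxy group and the benzene ring appear unchanged on both sides.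

For what comes next, the level is B3LYP-D3(BJ)/def2-SVP in the gas phase, the energies are given in electronic energy and a barrier is counted from the complex of the two partners, unless something else is named. Bond orders are Wiberg bond orders in the IAO basis. The path runs in one stage. The bonds to look at along the path are C8-B4 and C6-H4, the two that form, and B4-H4, the one that breaks. Once 3% of the stretch of the path in which the bonds change lies behind, the electronic energy at B3LYP-D3(BJ)/def2-SVP in the gas phase has come to 22.6 kcal/mol above the complex of the two partners; C8-B4 measures 2.40 Å (bond order 0.13), C6-H4 measures 2.29 Å (0.00), B4-H4 measures 1.20 Å (0.92). The same atoms, C8, B4, C6 and H4, are the ones to look at once again. Once 49% of that stretch lies behind, the energy has come to 38.7 kcal/mol; C8-B4 measures 1.81 Å (bond order 0.46), C6-H4 measures 1.74 Å (0.13), B4-H4 measures 1.26 Å (0.69).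

Where does the transition state lie? The transition state lies at 53% of the stretch of the path in which the bonds change. How high does it stand? For the climb to it the calculation finds a 39.1 kcal/mol barrier in electronic energy above the complex of the two partners at B3LYP-D3(BJ)/def2-SVP in the gas phase. Beside it stands a 40.4 kcal/mol barrier in electronic energy above the complex of the two partners at ωB97M-V/def2-TZVP//B3LYP-D3(BJ)/def2-SVP in the gas phase. Which of the two new bonds has come further at the transition state? At the transition state, C6-H4 is less advanced than C8-B4. How far have the three changing bonds come there on average? At the transition state the three forming and breaking bonds stand, on average, at 35% of their change in bond order; under 40% counts as early and over 60% as late, so it is early; the per cent of the stretch measures something else, the place on the way. The path goes on beyond the point at 49% of the stretch of the path in which the bonds change: the energy there is still 80.2 kcal/mol above the minimum at the product end of the path. The step as a whole has a reaction energy that comes to -41.5 kcal/mol in electronic energy between the minima at the two ends of the path at B3LYP-D3(BJ)/def2-SVP in the gas phase.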